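`CO[C:5]1=[C:8](COC(C)=O)[CH2:7][S:4](=O)(=O)[CH2:9]1>>CO[C:5]([C:8](COC(C)=O)=[CH2:7])=[CH2:9].O=[S:4]=O`

`CO[C:5]1=[C:8](OC(C)C)[CH2:7][S:4](=O)(=O)[CH2:9]1>>CO[C:5]([C:8](OC(C)C)=[CH2:7])=[CH2:9].O=[S:4]=O`

The two reactions shown share their class: either one, taken from left to right as drawn, is a cheletropic loss of sulfur dioxide from a 3-sulfolene to a diene.

The acetoxymethyl member and the isopropoxy member have the same core on the left-hand side: a five-membered ring holding one sulfur atom, with two oxygen atoms on that sulfur, one carbon-carbon double bond and a methoxy group on that double bond. In the ring, S4 is bonded to the methylene carbons C7 and C9, C7 to C8, and C9 to C5, and C5 carries the methoxy group and is double-bonded to C8. On the right-hand side of each member stand two separate molecules: sulfur dioxide, which holds S4, and an open-chain diene, which holds the four carbons C7, C8, C5 and C9. C7-S4 and C9-S4 are gone. C7-C8 rises to a double bond, C5-C9 rises to a double bond, and C8-C5 drops to a single bond. The one group that is changed stands on C8: an acetoxymethyl group, joined through its methylene carbon, in the acetoxymethyl member, and an isopropoxy group, joined through its oxygen, in the isopropoxy member. On both sides that group sits on an atom whose bonds change, with C7 and C5 next to it.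

The level B3LYP-D3(BJ)/def2-SVP and electronic energy are common to the four reaction energies; lower means further towards the negative; at 1.0 kcal/mol or less apart, two reaction energies are too close to call; the same structures, those optimised in the gas phase, are used in both media; one definition serves both members: right-hand side less left-hand side, taken between the separate, relaxed molecules of the two sides.

The reaction energies in the gas phase are 6.7 kcal/mol (the acetoxymethyl member) and 2.4 kcal/mol (the isopropoxy member), so that the isopropoxy member lies 4.3 kcal/mol lower.

In a conductor-like polarizable continuum model of acetonitrile the reaction energy of the acetoxymethyl member is 9.5 kcal/mol and that of the isopropoxy member 4.8 kcal/mol: a difference of 4.7 kcal/mol, and the isopropoxy member lies lower.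

The difference, the isopropoxy member's reaction energy less the acetoxymethyl member's, is what a formal exchange would cost or give: the isopropoxy member's reaction forwards together with the acetoxymethyl member's backwards.

The shifts from the gas phase to the conductor-like model of acetonitrile are +2.8 kcal/mol (the acetoxymethyl member) and +2.4 kcal/mol (the isopropoxy member); the difference between the two changes by 0.4 kcal/mol, from -4.3 kcal/mol to -4.7 kcal/mol.

For this class the count runs over 365 pairs, which draw on 285 reactions: by size, reaction energies shift by 3.2 kcal/mol in the median and differences change by 0.5 kcal/mol; eight in ten differences change by no more than 0.9 kcal/mol; ranking is possible in the gas phase for 269 pairs: in the conductor-like model of acetonitrile the ranking comes out the same in 258, opposite in none, too close to call in 11; that count includes this pair.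

If a further pair from the class is to be judged, the difference in the conductor-like model of acetonitrile can be put equal to the one in the gas phase, a rule that is off by 0.9 kcal/mol or less eight times out of ten; in 258 of the 269 ranked pairs the lower member stays the same; one reaction energy alone shifts by 3.2 kcal/mol in the median, at least double the 0.5 kcal/mol of a difference; agreement between the two settings is counted; the accuracy of the continuum model is a separate matter.

This pair: a change of 0.4 kcal/mol in the difference, within the 0.9 kcal/mol that covers eight pairs in ten; and the isopropoxy member keeps the lower reaction energy from the gas phase to the conductor-like model of acetonitrile.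

How often such an estimate holds was counted on some computed cases of the class; for further cases it may hold less often.

With the geometries unchanged, a better level, ωB97M-V/def2-TZVP, gives gas-phase reaction energies of +15.9 kcal/mol for the acetoxymethyl member and +11.2 kcal/mol for the isopropoxy member.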